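How high is the barrier when this bicyclic ester throws off acetylene?

Let us begin with the groups around the labelled atoms in the reaction as drawn: `COC(=O)[C:2]1=[C:6](c2ccc(Br)cc2)[C@H:8]2O[C@@H:4]1[CH:5]=[CH:3]2>>COC(=O)[c:2]1[c:6](-c2ccc(Br)cc2)[cH:8]o[cH:4]1.[CH:3]#[CH:5]`. C2 carries the methyl ester group, C6 carries the para-bromophenyl group, and these two carbons share a double bond. C8 and C4 are the two bridgehead carbons, each with one hydrogen, and a single oxygen links them. C8 stands next to the aryl-bearing C6, and C4 stands next to the ester-bearing C2. The remaining bridge is C3 and C5, joined by a double bond, with one hydrogen on each carbon and no other group. The skeleton holds a six-membered carbon ring, running through C2, C6, C8, C3, C5 and C4, and the oxygen spans it. That oxygen also closes two five-membered rings: one through C2, C6, C8 and C4, the other through C3, C5, C4 and C8.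

Now read across the arrow. On the right stand a furan and acetylene. The furan keeps the five-membered ring with C2, C6, C8, C4 and the oxygen, and the ester and aryl groups stay where they were. Acetylene is C3 and C5 alone, with their hydrogens. To set those two carbons free, C8-C3 breaks and C4-C5 breaks, in the same step. Every pair of atoms that changes is already bonded on the left, so no new bond appears between separate atoms. Drawn this way, the step is a retro-Diels-Alder reaction, with a two-carbon unit leaving a ring of five atoms behind. Your question concerns the height of the saddle point between these two sides.

No structure was relaxed in a solvent: each number there rests on single points at the gas-phase geometries and is set against the gas phase; energies are electronic, at B3LYP-D3(BJ)/def2-SVP, the barrier counted from the minimum at the reactant end of the path; 0.5 kcal/mol or less counts as about the same. The calculation finds for this step a barrier of 40.1 kcal/mol in the gas phase. The conductor-like model lowers the barrier by 0.6 kcal/mol in acetonitrile and lowers it by 0.4 kcal/mol in toluene: the second counts as about the same as in the gas phase. SMD raises the barrier by 0.7 kcal/mol in acetonitrile and raises it by 1.2 kcal/mol in toluene. The two continuum models part most for toluene: SMD gives a barrier 1.6 kcal/mol higher than the conductor-like model. Charges are IAO charges. The labelled atoms are the ester-bearing C2, the aryl-bearing C6, the bridgehead carbons C8 and C4, and the alkene carbons C3 and C5: at them C8-C3 and C4-C5 break, C8-C6 and C2-C4 rise to double bonds, C5-C3 rises to a triple bond, and C6-C2 drops to a single bond. The labelled atoms bear about as much charge, whatever its sign, at the transition state as at the reactant end of the path. In every 100 steps computed alike whose labelled atoms bear about as much charge, signs aside, at the transition state, acetonitrile in the conductor-like model lowers the barrier in 51, raises it in 16 and leaves it about the same in 33: this step belongs to the 51 with the lower barrier; in SMD acetonitrile raises this step's barrier.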